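`C[Si](C)(C)C[C@@H:6]1[CH:5]=[CH:4][CH2:1][S@:2](=O)[O:3]1`

Begin with the ring of atoms in which the bonds change, the one that runs C6, C5, C4, C1, S2, O3 and back to C6 in this reaction: `C[Si](C)(C)C[C@@H:6]1[CH:5]=[CH:4][CH2:1][S@:2](=O)[O:3]1>>C[Si](C)(C)C/[CH:6]=[CH:5]/[CH:4]=[CH2:1].O=[S:2]=[O:3]`. The step drawn here, read from left to right, is a retro-hetero-Diels-Alder loss of sulfur dioxide from a sultine to a diene.

The sultine on the left is `C[Si](C)(C)C[C@@H:6]1[CH:5]=[CH:4][CH2:1][S@:2](=O)[O:3]1`, and the way to read it is to walk round the ring. C1 is a methylene carbon with two hydrogens, bonded to S2 on one side and to C4 on the other. C4 and C5 each carry one hydrogen and share the one carbon-carbon double bond of the ring. C6 is a saturated carbon with one hydrogen, and it joins C5 to O3. O3 bridges C6 and S2. S2 is bonded to C1 and O3 and also carries a terminal oxygen, drawn double, which stays outside the ring. C6 and S2 are both drawn with defined stereochemistry.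

The one carbon substituent on the ring stands on C6: a methylene group that bears the trimethylsilyl group, so silicon sits two bonds away from C6. C1, C4 and C5 carry hydrogen alone.

On the right stand two molecules. The diene `[CH2:1]=[CH:4]/[CH:5]=[CH:6]/C[Si](C)(C)C` holds C1, C4, C5 and C6 as a chain of four carbons, with C1 as a methylene end and the trimethylsilylmethyl group still on C6. The other molecule is sulfur dioxide, `O=[S:2]=[O:3]`, built from S2, O3 and the terminal oxygen.

Now the bookkeeping, as anyone would do it with a pencil. Two bonds break, C1-S2 and C6-O3, and these are the two ring bonds that tie the sulfur and its oxygens to the carbon chain. C1-C4 rises to a double bond. C5-C6 rises to a double bond, drawn trans in the diene. C4-C5 drops to a single bond. O3-S2 rises to a double bond. At the saddle point the reacting atoms form a ring of six atoms, and the shape is endo.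

A bond's progress is the share made of its change in Wiberg bond order from end to end of the path; the energies, electronic, in the gas phase, at B3LYP-D3(BJ)/def2-SVP, count from the minimum at the reactant end of the path. 14.6 kcal/mol is the barrier, +4.6 kcal/mol the reaction energy. At the saddle point C1-S2 measures 2.13 Å (bond order 0.51) and C6-O3 measures 2.01 Å (bond order 0.36). On the mean the two breaking bonds have come 52% of their way at the saddle point; the 276 steps of its class computed alike show a median of 55%, eight of ten between 53% and 57%: this step lies at the lower edge of that span, within a point of its end. Of these steps the half with a reaction energy of +7.3 kcal/mol or under has its saddle points at a median of 54%, the other half at 56%: in this class the bonds have come less far at the saddle points of the less uphill steps; this step is of the less uphill half. Its class beside two others computed alike, in the order of their median reaction energies; each gives that median and the median of how far the bonds have come at the saddle points: a 1,3-dipolar cycloaddition of an azide to an alkyne, 204 steps: -66.6 kcal/mol, 22%; a 1,3-dipolar cycloaddition of a nitrone to a nitrile, 68 steps: -16.6 kcal/mol, 40%; this step's class, 276 steps: +7.3 kcal/mol, 55%. In this step's class the bonds have come within 2 points of the class's median in eight of ten or more of the steps: so much to allow for on a next step of the class; less far the less uphill that next step is.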